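Read the labels in `O=[C:2]1[CH:1]=[CH:8][C@H:6]1c1ccco1>>O=[C:2]=[CH:1]/[CH:8]=[CH:6]\c1ccco1`: one bond has to break, C2-C6, and none forms. C2-C1 rises to a double bond, C8-C6 rises to a double bond, and C1-C8 drops to a single bond. The furan ring stands on C6 and is drawn alike on both sides. The four-membered ring of the reactant is gone in the product. The step drawn here, read from left to right, is an electrocyclic ring opening of a cyclobutenone to a vinylketene.

So how high is the barrier? And when you quote it, which number do you mean: which kind of energy, which level, which medium? We take these questions in turn.

Start with one fixed reference. The level is ωB97M-V/def2-TZVP//B3LYP-D3(BJ)/def2-SVP in the gas phase, the energies are given in electronic energy and a barrier is counted from the minimum at the reactant end of the path, unless something else is named. On that footing the calculation gives a barrier of 28.7 kcal/mol above the minimum at the reactant end of the path, in electronic energy at ωB97M-V/def2-TZVP//B3LYP-D3(BJ)/def2-SVP in the gas phase.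

What happens when you leave the bare electronic energy? Bring in the zero-point energy and you reach a barrier of 26.9 kcal/mol above the minimum at the reactant end of the path, in electronic energy with zero-point energy at ωB97M-V/def2-TZVP//B3LYP-D3(BJ)/def2-SVP in the gas phase. Pass on to enthalpy and you find a barrier of 27.0 kcal/mol above the minimum at the reactant end of the path, in enthalpy at ωB97M-V/def2-TZVP//B3LYP-D3(BJ)/def2-SVP in the gas phase. And free energy? The harmonic treatment yields a barrier of 27.0 kcal/mol above the minimum at the reactant end of the path, in free energy (harmonic, 1 atm) at ωB97M-V/def2-TZVP//B3LYP-D3(BJ)/def2-SVP in the gas phase. With the low modes handled after Grimme, you have a barrier of 26.9 kcal/mol above the minimum at the reactant end of the path, in free energy (low modes after Grimme, 1 atm) at ωB97M-V/def2-TZVP//B3LYP-D3(BJ)/def2-SVP in the gas phase. The standard state of a free energy for a dissolved species is the fixed reference concentration to which that free energy refers. Switch the standard state and the harmonic treatment comes to a barrier of 27.0 kcal/mol above the minimum at the reactant end of the path, in free energy (harmonic, 1 M) at ωB97M-V/def2-TZVP//B3LYP-D3(BJ)/def2-SVP in the gas phase. The low-mode treatment at that same standard state stands at a barrier of 26.9 kcal/mol above the minimum at the reactant end of the path, in free energy (low modes after Grimme, 1 M) at ωB97M-V/def2-TZVP//B3LYP-D3(BJ)/def2-SVP in the gas phase.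

Now keep the geometries and change the method. What does each level give? With the saddle point and the minima on both sides kept as optimised at B3LYP-D3(BJ)/def2-SVP, the barrier in electronic energy above the minimum at the reactant end of the path in the gas phase comes to 24.3 kcal/mol at B3LYP-D3(BJ)/def2-SVP, 27.3 kcal/mol at PBE0-D3(BJ)/def2-SVP, 26.2 kcal/mol at PBE0-D3(BJ)/def2-TZVP, 30.4 kcal/mol at ωB97X-D/def2-SVP and 28.7 kcal/mol at ωB97M-V/def2-TZVP. Hold them one at a time against the level that produced the geometries. With B3LYP-D3(BJ)/def2-SVP as the reference, PBE0-D3(BJ)/def2-SVP//B3LYP-D3(BJ)/def2-SVP gives a barrier, counted from the minimum at the reactant end of the path, that is 3.0 kcal/mol higher, in electronic energy in the gas phase. Next, with B3LYP-D3(BJ)/def2-SVP as the reference, PBE0-D3(BJ)/def2-TZVP//B3LYP-D3(BJ)/def2-SVP gives a barrier, counted from the minimum at the reactant end of the path, that is 1.9 kcal/mol higher, in electronic energy in the gas phase. Then, with B3LYP-D3(BJ)/def2-SVP as the reference, ωB97X-D/def2-SVP//B3LYP-D3(BJ)/def2-SVP gives a barrier, counted from the minimum at the reactant end of the path, that is 6.1 kcal/mol higher, in electronic energy in the gas phase.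

The medium comes last. What does a continuum around the molecule do to the barrier? At B3LYP-D3(BJ)/def2-SVP, in electronic energy, a conductor-like polarizable continuum model of acetonitrile in place of the gas phase raises the barrier, counted from the minimum at the reactant end of the path, by 1.4 kcal/mol. With the second model for that solvent, at B3LYP-D3(BJ)/def2-SVP, in electronic energy, the SMD (solvation model based on density) continuum model of acetonitrile in place of the gas phase raises the barrier, counted from the minimum at the reactant end of the path, by 1.6 kcal/mol. Now take the other solvent: at B3LYP-D3(BJ)/def2-SVP, in electronic energy, a conductor-like polarizable continuum model of toluene in place of the gas phase moves the barrier, counted from the minimum at the reactant end of the path, by 0.8 kcal/mol: the two values count as about the same. With its second model, at B3LYP-D3(BJ)/def2-SVP, in electronic energy, the SMD (solvation model based on density) continuum model of toluene in place of the gas phase raises the barrier, counted from the minimum at the reactant end of the path, by 1.2 kcal/mol.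

Where does the step lead? The step has a -12.6 kcal/mol reaction energy between the minima at the two ends of the path, in electronic energy at B3LYP-D3(BJ)/def2-SVP in the gas phase. The same step has a -6.3 kcal/mol reaction energy between the minima at the two ends of the path, in electronic energy at ωB97M-V/def2-TZVP//B3LYP-D3(BJ)/def2-SVP in the gas phase.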